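`O=[C:8]=[CH:1]Br.C[CH:9]=[O:3]>>C[C@H:9]1[C@@H:1](Br)[C:8](=O)[O:3]1`

`O=[C:8]=[CH:1]Br.FC(F)(F)[CH:9]=[O:3]>>O=[C:8]1[C@H:1](Br)[C@H:9](C(F)(F)F)[O:3]1`

The pair shown is made of two reactions of a single class: from left to right as drawn, a [2+2] cycloaddition of a ketene with a carbonyl compound to a beta-lactone each time.

The single change between the two reactions is the group on C9: a methyl group in the methyl member, a trifluoromethyl group in the trifluoromethyl member. The left-hand side of each reaction holds two separate molecules. One is bromoketene, the same in both members, in which C8 is double-bonded to C1 and C1 bears the bromine. The other is an aldehyde with a C9-O3 double bond: acetaldehyde in the methyl member, trifluoroacetaldehyde in the trifluoromethyl member. The right-hand side of each reaction is one molecule, a beta-lactone with a four-membered ring. In both members the ring closes through two new bonds, C1-C9 and C8-O3, which the left-hand side lacks. C1-C8 drops to a single bond, and C9-O3 drops to a single bond. The varied group sits directly on C9 on both sides, and so on an atom whose bonds change. On the left-hand side C9 is the aldehyde carbon; on the right-hand side it is a ring atom bonded to C1 and O3.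

The reaction energies compared are electronic ones, for the gas phase; reaction energies are ranked with their signs, the more negative being the lower, and not ranked at 1.0 kcal/mol or less apart; reactants and products keep the structures optimised at B3LYP-D3(BJ)/def2-SVP, at whichever level their energy is computed; both reaction energies are defined alike: the difference between the separate, relaxed molecules of the two sides, with the left-hand side subtracted.

At B3LYP-D3(BJ)/def2-SVP the methyl member shows a reaction energy of -36.1 kcal/mol, the trifluoromethyl member one of -38.8 kcal/mol, so that the trifluoromethyl member lies 2.7 kcal/mol lower.

The reaction energies at B3LYP-D3(BJ)/def2-TZVP are -30.4 kcal/mol (the methyl member) and -32.0 kcal/mol (the trifluoromethyl member), so that the trifluoromethyl member lies 1.6 kcal/mol lower.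

Run the trifluoromethyl member's reaction forwards and the methyl member's backwards, on paper: the energy of that exchange is the trifluoromethyl member's reaction energy less the methyl member's.

The shifts from B3LYP-D3(BJ)/def2-SVP to B3LYP-D3(BJ)/def2-TZVP are +5.7 kcal/mol (the methyl member) and +6.8 kcal/mol (the trifluoromethyl member); the difference between the two changes by 1.1 kcal/mol, from -2.7 kcal/mol to -1.6 kcal/mol.

For this class the count runs over 461 pairs, which draw on 357 reactions: one reaction energy shifts by 6.2 kcal/mol and a pair's difference by 0.4 kcal/mol (median sizes); in eight pairs out of ten the difference changes by 1.1 kcal/mol at most; a lower member can be named at B3LYP-D3(BJ)/def2-SVP in 393 pairs: at B3LYP-D3(BJ)/def2-TZVP the same member is lower in 382, the other in none, and the call is too close in 11; that count includes this pair.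

On a further pair from this class, the difference at B3LYP-D3(BJ)/def2-SVP serves as the estimate at B3LYP-D3(BJ)/def2-TZVP, to within 1.1 kcal/mol eight times out of ten; of the 393 ranked pairs the ranking survives in 382; single reaction energies are shifted at least twice as much, 6.2 kcal/mol against 0.4 kcal/mol in the median; what is measured is the change of level, not the error of either level.

The rule, applied to this pair, misses by 1.1 kcal/mol, within the 1.1 kcal/mol allowed; and the trifluoromethyl member keeps the lower reaction energy from B3LYP-D3(BJ)/def2-SVP to B3LYP-D3(BJ)/def2-TZVP.

How often such an estimate holds was counted on some computed cases of the class; for further cases it may hold less often.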